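`C[O:1][C@@:9]1(C[N+](=O)[O-])[N:3]=[N:8]1`

The bonds at issue are C9-N3 and C9-N8 in `C[O:1][C@@:9]1(C[N+](=O)[O-])[N:3]=[N:8]1>>C[O:1][C:9]C[N+](=O)[O-].[N:3]#[N:8]`. As drawn, from left to right, this step is a loss of dinitrogen from a diazirine to a carbene. The left side is one molecule, `C[O:1][C:9]1(C[N+](=O)[O-])[N:3]=[N:8]1`, which holds a three-membered ring of one carbon and two nitrogen atoms. In that ring C9 is singly bonded to N3 and to N8, and N3 and N8 are doubly bonded to each other. Outside the ring, C9 carries a methoxy group through O1 and a nitromethyl group through its methylene carbon, four bonds at C9 in all. The right side has two molecules. The carbene `C[O:1][C:9]C[N+](=O)[O-]` has two bonds at C9, one to O1 and one to the methylene carbon, and the nitro group stands on that methylene carbon. The other product, `[N:3]#[N:8]`, is dinitrogen. C9-N3 and C9-N8 break, and no bond forms between atoms that were apart on the left. N3-N8 rises to a triple bond. Both levels are run on one set of geometries, from B3LYP-D3(BJ)/def2-SVP; the comparison is of electronic energies in the gas phase; each reaction energy is taken between the separate, relaxed molecules of the two sides. The reaction energy of this step is 3.7 kcal/mol at B3LYP-D3(BJ)/def2-SVP, -1.0 kcal/mol at ωB97M-V/def2-TZVP, a shift of -4.7 kcal/mol; so the reaction energy changes sign with the level. In this class, with 107 steps counted, the median shift is -6.2 kcal/mol and eight of ten fall between -6.8 kcal/mol and -5.3 kcal/mol; this step, one of those counted, lies over that span. On a further step of the class, take 6.2 kcal/mol off the value at B3LYP-D3(BJ)/def2-SVP, and the result estimates that step's reaction energy at ωB97M-V/def2-TZVP, usually to within 0.9 kcal/mol, that span's farthest reach from its median; what the margin covers is the shift's spread among the counted steps, not the error of either level. Worked on this step, 3.7 kcal/mol less 6.2 kcal/mol makes -2.5 kcal/mol, against -1.0 kcal/mol at ωB97M-V/def2-TZVP, a gap of 1.5 kcal/mol, outside the margin.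

How often such an estimate holds was counted on some computed cases of the class; for further cases it may hold less often.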